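`[F:8][C:9][F:1].C[C:6]#[CH:3]`

Two fluorines, F8 and F1, on C9; a methyl group on C6; a single hydrogen on C3: that is what sits at the reacting atoms in `[F:8][C:9][F:1].C[C:6]#[CH:3]>>C[C:6]1=[CH:3][C@:9]1([F:8])[F:1]`. The step drawn here, read from left to right, is an addition of a singlet carbene to an alkyne (a cyclopropene forms). On the left stand two separate molecules. The first, `[F:8][C:9][F:1]`, is difluorocarbene, and its C9 carries those two fluorines and nothing else. The second, `[CH:3]#[C:6]C`, is propyne, with its triple bond between C6 and C3. On the right stands one molecule, `C[C:6]1=[CH:3][C:9]1([F:8])[F:1]`, a methyl-substituted difluorocyclopropene with a three-membered ring. Two bonds are new on the product side, C9-C3 and C9-C6, one from the carbene carbon to each alkyne carbon. No drawn bond is gone. C3-C6 drops to a double bond from the triple bond of propyne. C9 has two bonds on the left and four on the right. The two levels differ in how the energy is computed, not in the structures: the geometries are those of B3LYP-D3(BJ)/def2-SVP; the comparison is of electronic energies in the gas phase; by reaction energy is meant the difference between the separate, relaxed molecules of the two sides. This step's reaction energy reads -55.9 kcal/mol at B3LYP-D3(BJ)/def2-SVP and -49.7 kcal/mol at ωB97M-V/def2-TZVP, a shift of +6.2 kcal/mol. In this class, with 239 steps counted, the same change of level shifts the reaction energy by +6.1 kcal/mol in the median, by +5.0 kcal/mol to +7.3 kcal/mol in eight of ten; this step is among those counted and lies inside that span. Given a further step of the class, its reaction energy at B3LYP-D3(BJ)/def2-SVP plus 6.1 kcal/mol stands for the one at ωB97M-V/def2-TZVP; 1.2 kcal/mol is the margin, that span's farthest reach from its median; that margin is on the change of level alone. This step by the rule: -55.9 kcal/mol plus 6.1 kcal/mol comes to -49.8 kcal/mol; at ωB97M-V/def2-TZVP the calculation gives -49.7 kcal/mol, a gap of 0.1 kcal/mol, inside the margin.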